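At the reactant end of the path stand two molecules, a nitrile sulfide and an alkyne, and the step as drawn is `COC(=O)C[C:6]#[N+:5][S-:7].CC(C)(C)[C:8]#[CH:2]>>COC(=O)C[c:6]1[n:5][s:7][c:8](C(C)(C)C)[cH:2]1`. In the nitrile sulfide, the atoms C6, N5 and S7 form a chain: C6 is joined to N5 by a triple bond, N5 carries a formal positive charge, and S7, bonded to N5 alone, carries a formal negative charge. C6 also bears a methylene group, which is joined to the methyl ester. In the alkyne, C8 and C2 share a triple bond; C8 bears the tert-butyl group and C2 bears a hydrogen. As drawn, from left to right, this step is a 1,3-dipolar cycloaddition of a nitrile sulfide to an alkyne.

Two bonds form, C6-C2 and S7-C8. C6 joins C2 and S7 joins C8, so a ring closes through N5. The product holds a five-membered ring. S7 is bonded there to both N5 and C8, and C2 keeps its hydrogen. C6-N5 and C2-C8, triple bonds on the left of the arrow, both stand inside that ring on the right. The ester group and the tert-butyl group appear unchanged on both sides of the arrow. The questions that remain concern the energy along the path and the two new bonds.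

For the energies along the way, energies are given in electronic energy at B3LYP-D3(BJ)/def2-SVP in the gas phase, unless something else is named, and a barrier is counted from the complex of the two partners. For the bonds, bond orders are Wiberg bond orders in the IAO basis and charges are IAO charges.

In how many stages does the path run? The path runs in one stage.

How high is the barrier? The calculation gives a barrier of 14.6 kcal/mol in electronic energy above the complex of the two partners at B3LYP-D3(BJ)/def2-SVP in the gas phase. Beside it stands a barrier of 18.3 kcal/mol in electronic energy above the complex of the two partners at ωB97M-V/def2-TZVP//B3LYP-D3(BJ)/def2-SVP in the gas phase.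

Where on the path does the transition state lie? The transition state comes at 17% of the stretch of the path in which the bonds change. Judged by how far the bond changes have come, the transition state is early.

The atoms to look at now are C6 and C2 on one side, S7 and C8 on the other: at 25% of the stretch of the path in which the bonds change the electronic energy at B3LYP-D3(BJ)/def2-SVP in the gas phase is 13.2 kcal/mol above the complex of the two partners, with C6-C2 at 2.07 Å (bond order 0.41), S7-C8 at 2.98 Å (0.27).

Do C6-C2 and S7-C8 change together, or one after the other? C6-C2 reaches half of its change at 33% of the stretch of the path in which the bonds change, and S7-C8 reaches half of its change at 46% of that stretch.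

Turn again to C6-C2 and S7-C8: at 97% of the stretch of the path in which the bonds change the electronic energy at B3LYP-D3(BJ)/def2-SVP in the gas phase is 61.9 kcal/mol below the complex of the two partners, with C6-C2 at 1.45 Å (bond order 1.18), S7-C8 at 1.91 Å (1.07).

At 97% of that stretch the path is not yet at its end: the energy there lies 12.1 kcal/mol above the minimum at the product end of the path. The step as a whole has a reaction energy in electronic energy between the minima at the two ends of the path at B3LYP-D3(BJ)/def2-SVP in the gas phase that comes to -74.0 kcal/mol.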